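`Fc1ccc([C:2]#[N+:1][O-:8])cc1.C[C:4]#[CH:9]>>C[c:4]1[o:8][n:1][c:2](-c2ccc(F)cc2)[cH:9]1`

`Fc1ccc([C:2]#[N+:1][O-:8])cc1.FC(F)(F)[C:4]#[CH:9]>>Fc1ccc(-[c:2]2[n:1][o:8][c:4](C(F)(F)F)[cH:9]2)cc1`

Read from left to right, both reactions drawn here are of one class: each is a 1,3-dipolar cycloaddition of a nitrile oxide to an alkyne.

Same in both reactions: the nitrile oxide. Its chain runs O8-N1-C2, with a formal plus charge on N1, a formal minus charge on O8, a triple bond between C2 and N1, and a fluorophenyl ring on C2, the fluorine para to the point of attachment. The partner in both is a terminal alkyne with a triple bond between C4 and C9, and C9 carries a hydrogen.

The one change is the group on C4. In the methyl member it is a methyl group, which makes the alkyne propyne. In the trifluoromethyl member it is a trifluoromethyl group. Either way, the group is bonded directly to an alkyne carbon that takes a new bond, and it stands one atom away from C9, the other alkyne carbon.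

Two bonds form in each member: C2-C9 and O8-C4. No bond is drawn as breaking. C2-N1 and C4-C9, triple in the reactants, are drawn as bonds of the new ring in the products.

Each product is an isoxazole, a ring of five atoms that runs O8, N1, C2, C9, C4 and closes at O8. The fluorophenyl ring stands on C2, the hydrogen on C9, and the methyl or trifluoromethyl group on C4, right next to O8.

The level B3LYP-D3(BJ)/def2-SVP and the gas phase apply to every barrier here; both members' barriers are counted from the separated molecules; each structure is optimised at B3LYP-D3(BJ)/def2-SVP, and the harmonic frequencies are computed on it at the same level; two barriers that lie 1.0 kcal/mol or less apart count as too close to call; a free energy here means 298.15 K and an ideal gas at 1 atm for every molecule; at the saddle point the two molecules move as one: of two molecules' translation and rotation only one molecule's is left, and the free energy counts that loss where the electronic energy does not.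

The methyl member's barrier stands at 10.6 kcal/mol and the trifluoromethyl member's at 9.0 kcal/mol in electronic energy: the two lie 1.6 kcal/mol apart, and the trifluoromethyl member has the lower barrier.

The methyl member comes to a barrier of 21.8 kcal/mol in free energy, the trifluoromethyl member to one of 20.5 kcal/mol, a gap of 1.3 kcal/mol with the trifluoromethyl member as the lower.

From electronic energy to free energy the methyl member's barrier moves by +11.2 kcal/mol and the trifluoromethyl member's by +11.5 kcal/mol; taken as the trifluoromethyl member's barrier less the methyl member's, the gap is -1.6 kcal/mol in electronic energy and -1.3 kcal/mol in free energy, a move of 0.3 kcal/mol.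

Over 101 counted pairs, made of 82 reactions of this class, the sizes of the moves have these medians: 12.2 kcal/mol for a barrier, 0.7 kcal/mol for a gap; for eight of ten gaps the move is 1.2 kcal/mol or less; where the gap is called in electronic energy, in 51 pairs, the order holds in free energy in 39, turns in none and is too close to call in 12; the count takes in this pair too.

As for a further pair of this class, the gap in electronic energy carries over to free energy as it is, within 1.2 kcal/mol in eight cases of ten; a single barrier is another matter: its median move, 12.2 kcal/mol, is at least twice the gap's, 0.7 kcal/mol; these numbers leave aside how near the harmonic treatment comes to the truth.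

The gap of this pair moves by 0.3 kcal/mol, which lies within the 1.2 kcal/mol that covers eight cases of ten; the trifluoromethyl member has the lower barrier in electronic energy and in free energy alike: the order holds.

How often such an estimate holds was counted on some computed cases of the class; for further cases it may hold less often.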